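Let us begin with what you can read off the drawing of `C=[C:2](C/[N:8]=[C:7](/C)N)[NH:9]C`. C2 is the inner carbon of a terminal double bond; it carries the methylamino nitrogen N9 and a methylene group. That methylene group leads to N8, which is doubly bonded to C7, and C7 bears a methyl group and an amino group. Now look at the product, `C=[C:2]1C[N:8]1[C:7](C)(N)[NH:9]C`. What has to happen? N9-C7 forms, C2-N8 forms and N9-C2 breaks, while C7-N8 drops to a single bond. The new bond from C2 to N8 closes a ring of three atoms, made of C2, the methylene carbon and N8. The methylamino group ends up on C7, which now has four single bonds. The reacting atoms C2, N8, C7 and N9 form a ring of four atoms in the transition state.

What would you say from the structures alone? A forecaster who saw no number reasoned that the reactant gives up conjugation on both sides for a small ring and a saturated carbon. It reasoned that the step should therefore cost a great deal of energy, and that the transition state should look like the product and come late. The forecaster thought that N8 would be a poor nucleophile toward C2 and that N9 would be a poor leaving group. On the sequence, the forecaster expected the ring closure at C2 and the loss of N9 from C2 to be coupled and to move first, with the ring closure leading. The forecaster pictured N9 finishing its bond to C7 only past the transition state, so that the path would run in two stages.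

Now we walk along the path. Two conventions come first: the level is B3LYP-D3(BJ)/def2-SVP in the gas phase and the energies are given in electronic energy, unless something else is named; a barrier is counted from the minimum at the reactant end of the path. Also, charges are IAO charges and bond orders are Wiberg bond orders in the IAO basis.

Where do the three bonds stand on the way up? Keep your eye on N9 and its two carbon partners: 23% into the stretch of the path in which the bonds change, the electronic energy at B3LYP-D3(BJ)/def2-SVP in the gas phase stands at 54.2 kcal/mol above the minimum at the reactant end of the path; N9-C7 is 1.93 Å long (bond order 0.31), C2-N8 is 2.13 Å long (0.08), N9-C2 is 1.46 Å long (0.99).

How high is the top? The calculation gives a barrier of 90.1 kcal/mol in electronic energy above the minimum at the reactant end of the path at B3LYP-D3(BJ)/def2-SVP in the gas phase. Beside it stands a barrier of 86.0 kcal/mol in electronic energy above the minimum at the reactant end of the path at ωB97M-V/def2-TZVP//B3LYP-D3(BJ)/def2-SVP in the gas phase. On the height: the blind forecast of 52.0 kcal/mol for the barrier in electronic energy above the minimum at the reactant end of the path at B3LYP-D3(BJ)/def2-SVP in the gas phase came out 38.1 kcal/mol too low.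

And where on the path is that top? The calculation says that the transition state comes at 62% of the stretch of the path in which the bonds change. On its position: the blind forecast that the transition state would be late holds: judged by how far the bond changes have come, the transition state is late.

Do the bonds change one by one? For the two new bonds, along the path N9-C7 changes before C2-N8. For the two bonds of the migrating nitrogen, along the path N9-C2 lags behind N9-C7. So the forecast that the two changes at C2 would move first does not hold. On the pair of changes at C2: the blind forecast that C2-N8 would change before N9-C2 along the path stays open: the calculation does not settle it. On the shape of the path: the forecast that the path would run in two stages does not hold: the path runs in one stage.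

Finally, go to the product end and look at the same three bonds once again, now with the small ring in view: 98% into the stretch of the path in which the bonds change, the electronic energy at B3LYP-D3(BJ)/def2-SVP in the gas phase stands at 61.1 kcal/mol above the minimum at the reactant end of the path; N9-C7 is 1.47 Å long (bond order 0.96), C2-N8 is 1.45 Å long (0.99), N9-C2 is 2.26 Å long (0.07).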